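`CCO[C:3]1=[CH:5][CH:8]=[C:9](C)[CH2:10][CH2:7]1.[CH:4]#[CH:11]`

The bonds to be made and broken are H10-C4, H7-C11, H10-C10 and C7-H7, in this reaction: `CCO[C:3]1=[CH:5][CH:8]=[C:9](C)[CH2:10][CH2:7]1.[CH:4]#[CH:11]>>CCO[c:3]1[cH:5][cH:8][c:9](C)[cH:10][cH:7]1.[CH2:4]=[CH2:11]`.

As drawn, from left to right, this step is a transfer of two hydrogens from a cyclohexadiene to an alkyne, drawn as one step.

What is the cyclohexadiene? It is a six-membered ring of C3, C5, C8, C9, C10 and C7, with one double bond between C3 and C5 and another between C8 and C9. C3 bears an ethoxy group and C9 a methyl group. C5 and C8 bear one hydrogen each. C10 and C7 are the two methylene carbons of the ring, joined to each other; C10 is bonded to C9, and C7 to C3. Each of them carries two hydrogens: H10 is the reacting one on C10, H7 the reacting one on C7.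

What is the alkyne? It is acetylene: C4 and C11 are joined by a triple bond, and each bears one hydrogen.

Which way does each bond change? H10-C10 and C7-H7 break, on neighbouring ring carbons. H10-C4 and H7-C11 form, at the two ends of the triple bond.

What is new in the products? C4-C11 drops to a double bond, and C4 and C11 now bear two hydrogens each: this molecule is ethene. The six-membered ring is now a benzene ring, and C10 and C7 bear one hydrogen each. C10-C7, C10-C9, C7-C3 and C5-C8 gain double-bond character.

In this class two molecules meet at the saddle point; level, geometries and harmonic frequencies: B3LYP-D3(BJ)/def2-SVP; ideal gases, 298.15 K, 1 atm each; barriers count from the separated molecules.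

To reach a free energy of activation the electronic barrier is corrected for zero-point energy, for thermal enthalpy and, through minus the temperature times its change, for entropy.

In electronic energy the barrier is 23.4 kcal/mol, in free energy 30.4 kcal/mol: this step's correction comes to +7.0 kcal/mol.

Two molecules become one unit at the saddle point, so free motion turns into vibration: the entropy term alone comes to +10.6 kcal/mol.

With 46 of the class's steps counted the median correction is +7.6 kcal/mol; four in five range from +7.1 kcal/mol to +9.1 kcal/mol; the step told here lies under that range.

With 7.6 kcal/mol added, the electronic barrier met the barrier in free energy within 1.5 kcal/mol in at least four of five counted steps; the same serves for a further step of the class.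

This step's own sum, 31.0 kcal/mol, misses the computed 30.4 kcal/mol by 0.6 kcal/mol: inside the margin; the margin is the longer of that range's two sides from the median, so a step beyond the end nearer the median can still lie inside it.

How often such an estimate holds was counted on some computed cases of the class; for further cases it may hold less often.

B3LYP-D3(BJ)/def2-SVP puts this step's electronic barrier too low: on the same geometries ωB97M-V/def2-TZVP gives 34.1 kcal/mol.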